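Exam question: what does the step `C[C:6]#[N+:1][C-:3](C1OCCO1)[CH:5]=[C:7](C)[CH3:8]>>C/[CH:6]=[N:1]/[C:3](C1OCCO1)=[CH:5]\[C:7](C)=[CH2:8]` do to its bonds, and how high is its barrier?

Two bonds are made or broken as drawn: H8-C6 forms and H8-C8 breaks. The step drawn here, read from left to right, is a [1,6] shift of hydrogen from a methyl group, cis to the dipole on the far carbon of the vinyl group, to the nitrile carbon of a C-vinyl nitrile ylide, giving a 2-azatriene. In the reactant, C6 is the nitrile carbon, joined to a methyl group and to N1, which bears the formal positive charge. N1 is joined in turn to C3, which bears the formal negative charge. C3 also carries a ring substituent and C5, and C5 is double-bonded to C7. C7 holds two methyl groups, and C8 is the carbon of one of them. The ring substituent has five members, two of them oxygen atoms. Comparing the two drawings, C8-C7 rises to a double bond, C5-C3 rises to a double bond, C7-C5 drops to a single bond and N1-C6 drops from a triple to a double bond. N1-C3 is drawn single on both sides.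

Four questions remain open. Where does H8 stand between its two carbons at the transition state? How far has each of its bonds come? What happens along the carbon chain meanwhile? What charge does H8 carry on the way?

The path opens with H8-C8 at 1.11 Å at the reactant end of the path and closes with H8-C6 at 1.11 Å at the product end of the path. At the saddle point, the optimised structure has H8-C6 at 1.42 Å and H8-C8 at 1.31 Å at the transition state. H8-C8 at the transition state, 1.31 Å, is shorter than H8-C6, 1.42 Å. The bond orders are of Wiberg's kind, in the IAO basis and the charges are IAO charges, at B3LYP-D3(BJ)/def2-SVP. For the two bonds to the moving hydrogen, the calculation finds an H8-C6 bond order of 0.40 at the transition state and an H8-C8 bond order of 0.52. H8-C6 has covered 44% of the way to its product bond order, and H8-C8 has covered 45% of the way to its product bond order. At the transition state, H8-C8 and H8-C6 are about equally far along. The step has a synchronicity of 0.99 at the transition state. The transition state is central, and the path has a single stage.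

Along the chain, the saddle point has a C8-C7 bond order of 1.25 at the transition state and a C5-C3 bond order of 1.29. Beside these stand a C7-C5 bond order of 1.51 and an N1-C3 bond order of 1.39.

As for the charge, the moving hydrogen has a charge of 0.13 e on H8 at the reactant end of the path and a charge of 0.12 e on H8 at the transition state. Its destination, C6, has a charge of -0.05 e on C6 at the reactant end of the path and a charge of 0.03 e on C6 at the transition state.

That leaves the energy of the step. Here, what follows is electronic energy at ωB97M-V/def2-TZVP on geometries from B3LYP-D3(BJ)/def2-SVP in the gas phase, with each barrier counted from the minimum at the reactant end of the path, wherever nothing else is named. The climb to the saddle point comes out as a barrier of 15.6 kcal/mol in electronic energy above the minimum at the reactant end of the path at ωB97M-V/def2-TZVP//B3LYP-D3(BJ)/def2-SVP in the gas phase. For the end of the step, the calculation has a reaction energy that comes to -26.1 kcal/mol in electronic energy between the minima at the two ends of the path at ωB97M-V/def2-TZVP//B3LYP-D3(BJ)/def2-SVP in the gas phase.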